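`C/[N:7]=[N+:1](\C)[N-:9]C(=O)C(F)F.CS[C:8]#[CH:3]>>CS[C:8]1=[CH:3][N:7](C)[N:1](C)[N:9]1C(=O)C(F)F`

`C/[N:7]=[N+:1](\C)[N-:9]C(=O)C(F)F.C[C:8]#[CH:3]>>C[N:7]1[N:1](C)[N:9](C(=O)C(F)F)[C:8](C)=[CH:3]1`

As drawn, from left to right, either reaction is a 1,3-dipolar cycloaddition of an azimine to an alkyne.

The single change between the two structures is the group on C8: a methylthio group, bound through sulfur, in the methylthio member, and a methyl group in the methyl member. Everything else is common to both. One partner is an azimine, a chain of three nitrogens: N7 bears a methyl group and is doubly bonded to N1, which bears a second methyl group and the positive formal charge; N9 bears the negative formal charge and a difluoroacetyl group. The other partner is a terminal alkyne, with a hydrogen on C3 and the varied group on C8. In both members N7-C3 forms and N9-C8 forms, and no bond breaks as drawn. N7-N1 drops to a single bond, and C3-C8, triple in the alkyne, is a double bond in the product. The varied group sits directly on C8, an atom that gains a bond. Each product is a neutral five-membered ring of N7, N1, N9, C8 and C3, with methyl groups on N7 and N1, the difluoroacetyl group on N9, a hydrogen on C3, and the varied group on C8, next to N9.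

The numbers compared are electronic energies at B3LYP-D3(BJ)/def2-SVP; both media are asked on one set of geometries, optimised in the gas phase; no lower barrier is named where the two lie within 1.0 kcal/mol; a barrier means, for both members, the height above the separated molecules. The methylthio member's barrier stands at 2.2 kcal/mol and the methyl member's at 5.5 kcal/mol in the gas phase, a gap of 3.3 kcal/mol with the methylthio member as the lower. For the methylthio member the barrier in a conductor-like polarizable continuum model of toluene is 5.6 kcal/mol, for the methyl member it is 8.8 kcal/mol: the methylthio member has the lower one, by 3.2 kcal/mol. The methylthio member's barrier moves by +3.4 kcal/mol from the gas phase to the conductor-like model of toluene, the methyl member's by +3.3 kcal/mol; the gap, the methyl member's barrier less the methylthio member's, goes from +3.3 kcal/mol to +3.2 kcal/mol: a move of 0.1 kcal/mol. Among 532 counted pairs that 359 reactions of the class form, the sizes of the moves have these medians: 2.0 kcal/mol for a barrier, 0.6 kcal/mol for a gap; for eight of ten gaps the move is 1.2 kcal/mol or less; where the gap is called in the gas phase, in 355 pairs, the order holds in the conductor-like model of toluene in 325, turns in 2 and is too close to call in 28; this pair is among those counted. When a further pair of the class is taken up, what the gap is in the gas phase serves as the estimate in the conductor-like model of toluene, and 1.2 kcal/mol is what eight of ten keep within; a barrier by itself moves by 2.0 kcal/mol in the median, at least twice as far as a gap (0.6 kcal/mol); how true the continuum model is lies outside these numbers. The gap of this pair moves by 0.1 kcal/mol, which lies within the 1.2 kcal/mol of eight in ten; the pair's order holds: the methylthio member has the lower barrier in the gas phase and in the conductor-like model of toluene.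

How often such an estimate holds was counted on some computed cases of the class; for further cases it may hold less often.

The gas-phase barriers are better taken from ωB97M-V/def2-TZVP, which on the same geometries gives 11.3 kcal/mol for the methylthio member and 12.6 kcal/mol for the methyl member.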